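Begin at the reactant end of the path, before any bond has started to change. Written with its labels, the step runs `[CH:1]#[N+:2][NH-:9].C[C:3]#[C:8]C=O>>C[c:3]1[nH:9][n:2][cH:1][c:8]1C=O`. As drawn, from left to right, this step is a 1,3-dipolar cycloaddition of a nitrile imine to an alkyne.

What do you have in front of you at that end? Two molecules. The nitrile imine `[CH:1]#[N+:2][NH-:9]` is a chain of three heavy atoms: C1, N2 and N9. C1 carries one hydrogen and is joined to N2 by a triple bond. N2 carries the formal positive charge and has no hydrogen. N9 carries one hydrogen and the formal negative charge. The alkyne `C[C:3]#[C:8]C=O` has its triple bond between C3 and C8. And what sits on those two carbons? C3 bears a methyl group, and C8 bears a formyl group, the aldehyde carbon with its oxygen. The two ends of this triple bond are different as drawn, so you can tell them apart in the product.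

Which atoms find each other? Read the labels in the product `C[c:3]1[nH:9][n:2][cH:1][c:8]1C=O`. C1 is now bonded to C8, and N9 is now bonded to C3: two new bonds form, C1-C8 and N9-C3. Walk round the product from C3 through N9, N2, C1 and C8 and you arrive at C3 again, so the drawn product has a ring of five atoms.

Does any bond break? None does as drawn: every atom keeps the neighbours it started with. C1-N2 and C8-C3 are triple bonds at the reactant end, and in the product each of them is a bond of the ring. The link N2-N9 of the nitrile imine stands in the ring as well. The formal charges on N2 and N9 are gone from the drawn product.

Now look at the groups once more. The methyl group stays on C3, which is now the neighbour of N9 with its hydrogen. The formyl group stays on C8, which is now the neighbour of C1 with its hydrogen.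

Between these two ends lies the saddle point, and there the reacting atoms C1, N2, N9, C3 and C8 form a ring of five atoms.

A bond's progress is the share made of its change in Wiberg bond order from end to end of the path; the energies, electronic, in the gas phase, at B3LYP-D3(BJ)/def2-SVP, count from the complex of the two partners. The step has a barrier of 14.6 kcal/mol and a reaction energy of -102.7 kcal/mol. The saddle point in numbers: C1-C8 2.40 Å (bond order 0.19) and N9-C3 2.25 Å (bond order 0.25). The 149 steps of its class, computed alike, have a median of 15% for how far the two forming bonds have come at the saddle point, and eight of ten lie between 13% and 17%; here it is 17% on the mean: this step lies at the upper edge of that span. Cut in two at their median reaction energy, -107.9 kcal/mol, these steps part so: the more downhill half has its saddle points at a median of 14%, the other half at 16%: in this class the two halves do not part clearly; this step is of the less downhill half. Over 87 classes computed alike the classes' saddle points lie at a median of 27% in the most downhill third of the classes, by their median reaction energies (-107.9 kcal/mol to -31.5 kcal/mol), of 39% in the middle third and of 51% in the third at the uphill end (-9.5 kcal/mol to +39.7 kcal/mol); this step's class, at -107.9 kcal/mol, stands in the first third; for related steps textbooks know this direction, the more downhill the earlier the saddle point, as the Hammond postulate.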